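The benzyl member is `O=[C:9]1[O:8][CH2:3][CH:1]=[CH:2][C@@H:5]1Cc1ccccc1>>O=[C:9]=[O:8].c1ccc(C/[CH:5]=[CH:2]/[CH:1]=[CH2:3])cc1`, the methoxymethyl member `COC[C@H:5]1[CH:2]=[CH:1][CH2:3][O:8][C:9]1=O>>COC/[CH:5]=[CH:2]/[CH:1]=[CH2:3].O=[C:9]=[O:8]`.

Taken from left to right as drawn, each of the two reactions is a retro-hetero-Diels-Alder loss of carbon dioxide from a 3,6-dihydro-2-pyranone to a diene.

One swap separates the two: the benzyl member has a benzyl group on C5, and the methoxymethyl member has a methoxymethyl group there. Left-hand side of each reaction: one molecule, a six-membered ring running C9, O8, C3, C1, C2, C5 and back to C9, with a carbonyl oxygen on C9 and a double bond between C1 and C2. Right-hand side: two molecules, carbon dioxide, made of C9, O8 and that carbonyl oxygen, and an open-chain diene with C5, C2, C1 and C3 in a row. For both reactions, C5-C9 breaks and C3-O8 breaks, which opens the ring and splits it into those two parts. C5-C2 rises to a double bond, C1-C3 rises to a double bond, O8-C9 rises to a double bond, and C2-C1 drops to a single bond. The new double bond between C5 and C2 is drawn trans. The swapped group sits directly on C5, an atom whose bonds change, on both sides: on the left on the ring carbon bonded to C9, on the right on the end carbon of the diene. Its methylene is what is bonded to C5; past that methylene, the benzyl member has a phenyl ring and the methoxymethyl member a methoxy group.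

Both reaction energies are defined alike: the difference between the separate, relaxed molecules of the two sides, with the left-hand side subtracted; the reaction energies compared are electronic ones, for the gas phase; reactants and products keep the structures optimised at B3LYP-D3(BJ)/def2-SVP, at whichever level their energy is computed; lower means more negative or less positive, and a lower member is named only where the two differ by more than 1.0 kcal/mol.

At M06-2X/def2-TZVP the benzyl member shows a reaction energy of -0.3 kcal/mol, the methoxymethyl member one of 1.3 kcal/mol; the benzyl member's reaction energy is the lower of the two, by 1.6 kcal/mol.

The benzyl member has a reaction energy of -0.1 kcal/mol at ωB97M-V/def2-TZVP, the methoxymethyl member one of 1.7 kcal/mol: the benzyl member is lower in reaction energy by 1.8 kcal/mol.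

The difference, the methoxymethyl member's reaction energy less the benzyl member's, is what a formal exchange would cost or give: the methoxymethyl member's reaction forwards together with the benzyl member's backwards.

Between M06-2X/def2-TZVP and ωB97M-V/def2-TZVP the shifts in reaction energy are +0.2 kcal/mol for the benzyl member, +0.4 kcal/mol for the methoxymethyl member; the difference reads +1.6 kcal/mol at M06-2X/def2-TZVP and +1.8 kcal/mol at ωB97M-V/def2-TZVP and so changes by 0.2 kcal/mol.

The count for this class covers 388 pairs built from 307 reactions: 0.3 kcal/mol is the median size of a difference's change, 0.3 kcal/mol that of a reaction energy's shift; in eight pairs out of ten the change is 0.6 kcal/mol or less; ranking is possible at M06-2X/def2-TZVP for 273 pairs: at ωB97M-V/def2-TZVP the ranking comes out the same in 256, opposite in none, too close to call in 17; the pairs counted for the class include this pair.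

For one more pair from the class, estimate the difference at ωB97M-V/def2-TZVP by the one at M06-2X/def2-TZVP; eight times out of ten the two lie within 0.6 kcal/mol; the ranking is kept in 256 of 273 ranked pairs; for a single reaction energy the median shift, 0.3 kcal/mol, is not above the 0.3 kcal/mol by which a difference changes; agreement between the two settings is counted; the accuracy of either level is a separate matter.

In this pair the difference changes by 0.2 kcal/mol, within the rule's 0.6 kcal/mol; the ranking is the same both times: the benzyl member lies lower at M06-2X/def2-TZVP and at ωB97M-V/def2-TZVP.

How often such an estimate holds was counted on some computed cases of the class; for further cases it may hold less often.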